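Take only what is drawn: `CC(=O)O[C:9]1=[CH:4][CH2:1][C:8](=O)[O:5][C@H:3]1C>>CC(=O)O/[C:9]([CH:4]=[CH2:1])=[CH:3]/C.O=[C:8]=[O:5]`. An acetoxy group sits on C9 and a methyl group on C3, while C8 carries a carbonyl oxygen and C1 is a methylene between C4 and C8. What must change? C1-C8 and C3-O5 break, C1-C4 and C9-C3 each rise to a double bond, O5-C8 rises to a double bond, and C4-C9 drops to a single bond.

The step drawn here, read from left to right, is a retro-hetero-Diels-Alder loss of carbon dioxide from a 3,6-dihydro-2-pyranone to a diene.

How hard should that be? The forecaster reasoned that C1-C8 and C3-O5 were ordinary sigma bonds in a comfortable ring, so the step should be demanding. The forecaster reasoned that the methyl on C3 and the acetoxy oxygen on C9 should ease the barrier somewhat. It judged that strong heating would still be needed. The forecaster expected the reaction to run downhill in electronic energy, because carbon dioxide and the conjugated diene should be very stable.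

Before any number can mean something, its terms have to be fixed: unless something else is named, an energy here is an electronic energy at ωB97M-V/def2-TZVP on geometries from B3LYP-D3(BJ)/def2-SVP in the gas phase, and a barrier is counted from the reactant at its lowest located minimum. How high, then, is the saddle point? The calculation reports a barrier of 48.7 kcal/mol in electronic energy above the reactant at its lowest located minimum at ωB97M-V/def2-TZVP//B3LYP-D3(BJ)/def2-SVP in the gas phase. The blind forecast of 42.0 kcal/mol for the barrier in electronic energy above the reactant at its lowest located minimum at ωB97M-V/def2-TZVP//B3LYP-D3(BJ)/def2-SVP in the gas phase lies 6.7 kcal/mol under the calculated value.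

Is one figure the whole story? Zero-point energy comes first, with a barrier of 45.9 kcal/mol in electronic energy with zero-point energy above the reactant at its lowest located minimum at ωB97M-V/def2-TZVP//B3LYP-D3(BJ)/def2-SVP in the gas phase. Enthalpy is next, at a barrier of 46.1 kcal/mol in enthalpy above the reactant at its lowest located minimum at ωB97M-V/def2-TZVP//B3LYP-D3(BJ)/def2-SVP in the gas phase. The harmonic treatment then gives a barrier of 46.1 kcal/mol in free energy (harmonic, 1 atm) above the reactant at its lowest located minimum at ωB97M-V/def2-TZVP//B3LYP-D3(BJ)/def2-SVP in the gas phase. And the low modes? Going from electronic energy to free energy (low modes after Grimme, 1 atm) at B3LYP-D3(BJ)/def2-SVP in the gas phase lowers the barrier, counted from the reactant at its lowest located minimum, by 2.9 kcal/mol.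

One choice remains open. The standard state of a free energy says at which pressure or concentration each species is taken to be. With that choice made, the calculation arrives at a barrier of 45.8 kcal/mol in free energy (low modes after Grimme, 1 M) above the reactant at its lowest located minimum at ωB97M-V/def2-TZVP//B3LYP-D3(BJ)/def2-SVP in the gas phase.

Has the zero been tested too? The minimum at the reactant end of the path is a starting point of its own. Here the calculation has a barrier of 47.9 kcal/mol in electronic energy above the minimum at the reactant end of the path at ωB97M-V/def2-TZVP//B3LYP-D3(BJ)/def2-SVP in the gas phase.

Where does the step lead? The calculation reports a 0.5 kcal/mol reaction energy in electronic energy between the minima at the two ends of the path at ωB97M-V/def2-TZVP//B3LYP-D3(BJ)/def2-SVP in the gas phase. Beside it stands a 0.1 kcal/mol reaction energy in electronic energy between the minima at the two ends of the path at B3LYP-D3(BJ)/def2-SVP in the gas phase. One last question: what if the two products part and relax? The answer is a 2.8 kcal/mol reaction energy in electronic energy between the separate, relaxed molecules of the two sides at ωB97M-V/def2-TZVP//B3LYP-D3(BJ)/def2-SVP in the gas phase. The blind forecast of -8.0 kcal/mol for the reaction energy in electronic energy between the separate, relaxed molecules of the two sides at ωB97M-V/def2-TZVP//B3LYP-D3(BJ)/def2-SVP in the gas phase lies 10.8 kcal/mol under the calculated value.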